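`O=[C:10]1[O:7][C@H:1]2[CH:9]=[CH:2][C@:11]1(F)[C:6](c1ccccn1)=[CH:8]2`

Notes to self, reading outward from the reacting atoms: C11 carries the fluorine and sits next to C6, and C6 carries a pyridine ring through the ring carbon beside its nitrogen, while C1 carries one hydrogen and the lactone oxygen O7. The reaction as drawn: `O=[C:10]1[O:7][C@H:1]2[CH:9]=[CH:2][C@:11]1(F)[C:6](c1ccccn1)=[CH:8]2>>O=[C:10]=[O:7].F[c:11]1[cH:2][cH:9][cH:1][cH:8][c:6]1-c1ccccn1`. The step drawn here, read from left to right, is a retro-Diels-Alder loss of carbon dioxide from the bicyclic adduct of a 2-pyrone and an alkyne.

The left side is one molecule, `O=[C:10]1[O:7][C@H:1]2[CH:9]=[CH:2][C@:11]1(F)[C:6](c1ccccn1)=[CH:8]2`, a bicyclic frame with C1 and C11 as its bridgeheads and three bridges between them. One bridge is the lactone link, O7 on C1 and the carbonyl carbon C10 on C11. The second is the C2-C9 double bond, with C9 on C1 and C2 on C11. The third is the C6-C8 double bond, with C8 on C1 and C6 on C11.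

The right side has two molecules. One is carbon dioxide, `O=[C:10]=[O:7]`, built from C10, O7 and the carbonyl oxygen. The other is `F[c:11]1[cH:2][cH:9][cH:1][cH:8][c:6]1-c1ccccn1`, a fluorinated benzene ring joined to the pyridine ring, and its benzene ring runs C11, C2, C9, C1, C8, C6.

C11-C10 breaks and C1-O7 breaks. No pair of atoms that was unbonded on the left is bonded on the right. O7-C10 rises to a double bond. C11-C2, C11-C6, C9-C1 and C1-C8 are single on the left and gain double-bond character in the benzene ring. C2-C9 and C6-C8 are drawn double on the left and are benzene-ring bonds on the right.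

Reaction energies are differences between the separate, relaxed molecules of the two sides; the geometries come from B3LYP-D3(BJ)/def2-SVP and stay the same at both levels; the comparison is of electronic energies in the gas phase. For this step the calculation gives a reaction energy of -51.3 kcal/mol at B3LYP-D3(BJ)/def2-SVP and of -47.1 kcal/mol at ωB97M-V/def2-TZVP; the shift is +4.2 kcal/mol. Among the 367 steps counted for this class, the median shift is +3.6 kcal/mol and eight of ten fall between +3.0 kcal/mol and +4.4 kcal/mol; among those counted, this step lies inside that span. For a further step in this class, add 3.6 kcal/mol to the value at B3LYP-D3(BJ)/def2-SVP, and the result estimates its reaction energy at ωB97M-V/def2-TZVP, give or take 0.8 kcal/mol, that span's farthest reach from its median; what the margin covers is the shift's spread among the counted steps, not the error of either level. Worked on this step, -51.3 kcal/mol plus 3.6 kcal/mol makes -47.7 kcal/mol, where ωB97M-V/def2-TZVP gives -47.1 kcal/mol, 0.6 kcal/mol away, inside the margin.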